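`O=[N+]([O-])/[CH:8]=[CH:4]/[CH:9]=[CH2:6].COC(=O)[CH:1]=[CH2:5]`

Reading the drawing, I look at what hangs on the reacting carbons: a nitro group on C8, at one end of a four-carbon diene, and a methyl ester on C1 of the other molecule. The reaction as drawn is `O=[N+]([O-])/[CH:8]=[CH:4]/[CH:9]=[CH2:6].COC(=O)[CH:1]=[CH2:5]>>COC(=O)[C@H:1]1[C@@H:8]([N+](=O)[O-])[CH:4]=[CH:9][CH2:6][CH2:5]1`. As drawn, from left to right, this step is a Diels-Alder reaction.

The diene `[CH2:6]=[CH:9]/[CH:4]=[CH:8]/[N+](=O)[O-]` is a chain of four carbons, C8, C4, C9 and C6, with double bonds between C8 and C4 and between C9 and C6, and a single bond between C4 and C9. The nitrogen of the nitro group sits directly on C8, with a formal plus charge on it and a formal minus charge on one of its oxygens. C8, C4 and C9 each carry one hydrogen, and C6 is a methylene end. The other molecule, `[CH2:5]=[CH:1]C(=O)OC`, is methyl acrylate: C1 bears the ester carbonyl carbon and one hydrogen, C5 is a methylene end, and a double bond joins the two.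

Two new bonds form: C6-C5 between the methylene ends, and C8-C1 between the carbons that bear the nitro group and the ester. In the same step, C4-C8, C6-C9 and C5-C1 each drop to a single bond, and C9-C4 rises to a double bond. In the computed transition state the reacting atoms form a ring of six atoms, and the shape is endo, with the ester carbonyl group s-cis to the reacting C5-C1 double bond. What is new in the product `COC(=O)[C@@H:1]1[CH2:5][CH2:6][CH:9]=[CH:4][C@@H:8]1[N+](=O)[O-]` is a six-membered carbon ring with its one double bond between C4 and C9; C8 now bears the nitro group, C1 bears the ester, and C5 and C6 are ring methylenes.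

Counted from the separated molecules: electronic energies, gas phase, geometries from B3LYP-D3(BJ)/def2-SVP throughout. Between B3LYP/def2-SVP and B3LYP-D3(BJ)/def2-SVP this step's barrier moves by -11.5 kcal/mol: from 18.2 kcal/mol to 6.7 kcal/mol. That move has a median of -10.5 kcal/mol in its class (3,831 steps computed alike) and runs from -12.3 kcal/mol to -9.0 kcal/mol in eight of ten: this step lies inside that span. The barrier at B3LYP/def2-SVP with the class's median added came within 1.8 kcal/mol of the barrier at B3LYP-D3(BJ)/def2-SVP in eight of ten or more of these steps: allow for as much on a next step of the class. For this step the sum is 7.7 kcal/mol and the barrier at B3LYP-D3(BJ)/def2-SVP 6.7 kcal/mol: 1.0 kcal/mol apart, within the allowance.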